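The 4-fluorophenyl member is `[CH3:1][OH:6].Fc1ccc([C:7](C2CC2)=[O:3])cc1>>[CH2:1]=[O:6].Fc1ccc([C@H:7](C2CC2)[OH:3])cc1`, and the 1,3-dioxolan-2-yl member is `[CH3:1][OH:6].C1COC([C:7](C2CC2)=[O:3])O1>>[CH2:1]=[O:6].C1COC([C@H:7](C2CC2)[OH:3])O1`.

The two reactions shown share their class: either one, taken from left to right as drawn, is an uncatalysed transfer of two hydrogens from an alcohol to a carbonyl group.

Both reactions share their alcohol, methanol, in which C1 carries H1 and O6 carries H6, and both share the cyclopropyl group on C7 of the ketone. On the left-hand side of each reaction, methanol stands beside that ketone, whose C7 is double-bonded to O3. On the right-hand side stand formaldehyde, with its C1-O6 double bond, and a secondary alcohol, in which C7 carries the former H1 and O3 carries the former H6. The right-hand side has two bonds that the left-hand side lacks, H1-C7 and H6-O3; H1-C1 and O6-H6 are gone. C1-O6 rises to a double bond, and C7-O3 drops to a single bond. The one group that is changed sits directly on C7, an atom whose bonds change, on both sides of each reaction. In the 4-fluorophenyl member it is a benzene ring joined to C7 through one ring carbon, with its fluorine further off, at the ring position opposite that carbon. In the 1,3-dioxolan-2-yl member it is a five-membered ring joined to C7 through the ring carbon that stands between the two ring oxygens.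

Reaction energies are ranked with their signs, the more negative being the lower, and not ranked at 1.0 kcal/mol or less apart; a reaction energy is, for both members, the difference between the separate, relaxed molecules of the two sides, left-hand side subtracted from right-hand side; the structures of reactants and products were optimised once, at B3LYP-D3(BJ)/def2-SVP, and both levels use them; only the level changes; the reaction energies stay electronic and in the gas phase.

For the reaction energy at B3LYP-D3(BJ)/def2-SVP the calculation returns 14.1 kcal/mol for the 4-fluorophenyl member and 5.1 kcal/mol for the 1,3-dioxolan-2-yl member; the two differ by 9.0 kcal/mol, with the 1,3-dioxolan-2-yl member the lower.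

The 4-fluorophenyl member has a reaction energy of 14.5 kcal/mol at B3LYP-D3(BJ)/def2-TZVP, the 1,3-dioxolan-2-yl member one of 7.8 kcal/mol, so that the 1,3-dioxolan-2-yl member lies 6.7 kcal/mol lower.

Run the 1,3-dioxolan-2-yl member's reaction forwards and the 4-fluorophenyl member's backwards, on paper: the energy of that exchange is the 1,3-dioxolan-2-yl member's reaction energy less the 4-fluorophenyl member's.

From B3LYP-D3(BJ)/def2-SVP to B3LYP-D3(BJ)/def2-TZVP, +0.4 kcal/mol is the shift of the 4-fluorophenyl member's reaction energy and +2.7 kcal/mol that of the 1,3-dioxolan-2-yl member's: the difference goes from -9.0 kcal/mol to -6.7 kcal/mol, a change of 2.3 kcal/mol.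

Within the class (249 counted pairs from 225 reactions), 0.4 kcal/mol is the median size of a difference's change, 1.0 kcal/mol that of a reaction energy's shift; in eight pairs out of ten the change is 0.8 kcal/mol or less; for the 157 pairs that can be ranked at B3LYP-D3(BJ)/def2-SVP, the ranking at B3LYP-D3(BJ)/def2-TZVP is the same in 146, reversed in none and too close to call in 11; this pair was itself counted.

For one more pair from the class, estimate the difference at B3LYP-D3(BJ)/def2-TZVP by the one at B3LYP-D3(BJ)/def2-SVP; eight times out of ten the two lie within 0.8 kcal/mol; the ranking is kept in 146 of 157 ranked pairs; single reaction energies are shifted at least twice as much, 1.0 kcal/mol against 0.4 kcal/mol in the median; agreement between the two settings is counted; the accuracy of either level is a separate matter.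

For this pair the rule is off by 2.3 kcal/mol, a miss outside the 0.8 kcal/mol that covers eight pairs in ten; and the 1,3-dioxolan-2-yl member keeps the lower reaction energy from B3LYP-D3(BJ)/def2-SVP to B3LYP-D3(BJ)/def2-TZVP.

How often such an estimate holds was counted on some computed cases of the class; for further cases it may hold less often.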